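`c1(c[nH]c2c1cccc2)-c1c(cnc([NH:1][C@H:4]2[CH2:3][CH2:5][C:8]([CH3:2])([CH3:9])[NH:10][CH2:7]2)n1)C(F)(F)F`

Methyl groups C2 and C9 both sit on C8, and C8 is bonded directly to the ring nitrogen N10, which carries the hydrogen H10. Across the ring, C4 is a stereocentre and carries the amine N1. That amine leads to the pyrimidine carbon between the ring nitrogens, and further round the pyrimidine bears a trifluoromethyl group beside an indole, attached through a carbon of its pyrrole part. Here is the molecule: `c1(c[nH]c2c1cccc2)-c1c(cnc([NH:1][C@H:4]2[CH2:3][CH2:5][C:8]([CH3:2])([CH3:9])[NH:10][CH2:7]2)n1)C(F)(F)F`.

The step is a piperidine ring moving out of its chair. The atoms doing the moving are C8-C5-C3-C4-C7-N10, while the pyrimidine and the indole hang outside them on N1. Of the ring members, C3, C5 and C7 are plain methylene carbons, C8 has no hydrogen at all, and N10 is a secondary amine. Behind both geometries and energies stands a neural network potential, OrbMol v2.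

The drawing leaves several things open, and these are the ones I wanted settled. How do the methyl groups on C8, the amine on C4 and the hydrogen on N10 stand in the chair? Is this chair the lower of the two? Where does the ring go from there? What happens to the angles at N10 along the way, and how much does the pucker of the whole ring change? What does the step cost, and where does it end in energy?

Take the starting shape first. In the chair, C9 on C8 is axial, C2 on C8 is equatorial, N1 on C4 is equatorial and H10 on N10 is axial. Whether this chair is the lower of the two was not computed. From the chair the ring moves to a boat-like form. The step ends short of the opposite chair, which was not computed. Now look at N10 alone, then at the whole ring. In the chair the angle sum at N10 is about 335°, at the transition state 349°, in the boat-like form about 335°. The total pucker of the ring goes from 0.54 Å in the chair to 0.60 Å at the transition state and to 0.77 Å in the boat-like form.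

Now for the energies. Gas-phase electronic energy is meant, measured from the first minimum, save where noted. The step involves a climb of 10.0 kcal/mol in electronic energy to the saddle point and a barrier of 9.6 kcal/mol in free energy at 298 K, low modes after Grimme. One starting conformer lies behind the barrier. The profile also holds 4.4 kcal/mol in electronic energy for the reverse step. Counted from the start, the final form is 5.6 kcal/mol higher in electronic energy. In free energy at 298 K the end lies at 5.5 kcal/mol against the start. The potential imitates ωB97M-V with def2-TZVPD.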